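The drawing comes first: `N#Cc1cccc([C:2]#[N+:8][O-:5])c1.C[C:1]#[C:7]C=O>>C[c:1]1[c:2](-c2cccc(C#N)c2)[n:8][o:5][c:7]1C=O`.

Now the groups. In the first molecule, C2 carries a benzene ring, and that ring has a cyano group in the meta position. C2 is joined to N8 by a triple bond. N8 bears the positive charge, and O5, bonded to it, bears the negative one. In the second molecule, C1 and C7 share a triple bond. C1 carries a methyl group. C7 carries an aldehyde group. So the two ends of the triple bond have different neighbours, and the chain C2, N8, O5 has a different element at each end.

On the right I see a five-membered ring that holds nitrogen and oxygen side by side. Two bonds form: C2-C1 and O5-C7. The benzene ring on C2 and the methyl group on C1 now stand on neighbouring ring atoms. The aldehyde group stays on C7, which is now bonded to O5.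

As drawn, from left to right, this step is a 1,3-dipolar cycloaddition of a nitrile oxide to an alkyne.

That settles the drawing. What stays open is the path, so I walk it from the left. I want numbers now, and I fix what they mean. Unless the sentence names something else, read every energy as electronic energy at B3LYP-D3(BJ)/def2-SVP in the gas phase and every barrier as measured from the complex of the two partners. By bond order is meant the Wiberg bond order in the IAO basis.

My eye goes to the pairs C2-C1 and O5-C7. The point at 3% of the stretch of the path in which the bonds change has an electronic energy at B3LYP-D3(BJ)/def2-SVP in the gas phase of 15.9 kcal/mol above the complex of the two partners, with 2.47 Å for C2-C1 (bond order 0.09), 2.53 Å for O5-C7 (0.06).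

How high is the pass I have to cross? The calculation gives a barrier of 20.6 kcal/mol at B3LYP-D3(BJ)/def2-SVP in the gas phase, in electronic energy, above the complex of the two partners. Beside it stands a barrier of 21.9 kcal/mol at ωB97M-V/def2-TZVP//B3LYP-D3(BJ)/def2-SVP in the gas phase, in electronic energy, above the complex of the two partners.

Where does the transition state lie? The transition state lies at 25% of the stretch of the path in which the bonds change.

How far have the bond changes come at the transition state? Judged by how far the bond changes have come at the transition state, 20% on average (under 40% early, over 60% late), the transition state is early; the per cent of the stretch says where it lies on the way, which is another measure.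

I note the shape of the profile as well. The path has a single stage.

Do the two new bonds change together or one after the other? Along the path O5-C7 lags behind C2-C1.

I pin that down bond by bond. C2-C1 has made half of its change by 43% of the stretch of the path in which the bonds change, and O5-C7 has made half of its change by 59% of that stretch.

Now I go to C2-C1 and O5-C7 once more. The point at 50% of the stretch of the path in which the bonds change has an electronic energy at B3LYP-D3(BJ)/def2-SVP in the gas phase of 8.3 kcal/mol above the complex of the two partners, with 1.79 Å for C2-C1 (bond order 0.74), 2.14 Å for O5-C7 (0.45). The path goes on beyond the point at 50% of that stretch: the energy there is still 80.7 kcal/mol above the minimum at the product end of the path. The step has a reaction energy of -72.4 kcal/mol at B3LYP-D3(BJ)/def2-SVP in the gas phase, in electronic energy, between the minima at the two ends of the path.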